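In `C[C:3]#[N+:4][CH2-:1].CCN(C)[C:9]#[N:5]>>CCN(C)[C:9]1=[N:5][CH2:1][N:4]=[C:3]1C` the two bonds to be made are C3-C9 and C1-N5. The step drawn here, read from left to right, is a 1,3-dipolar cycloaddition of a nitrile ylide to a nitrile. The nitrile ylide `[CH2-:1][N+:4]#[C:3]C` offers the three-atom chain C3, N4, C1. C3 bears a methyl group and is triply bonded to N4, which carries a formal positive charge. C1 is a methylene end with a formal negative charge. The nitrile `CCN(C)[C:9]#[N:5]` offers its cyano group, in which C9 is triply bonded to N5. C9 also bears an amino nitrogen with one methyl and one ethyl group, and N5 is terminal, with no substituent. The product `CCN(C)[C:9]1=[N:5][CH2:1][N:4]=[C:3]1C` is a neutral molecule built on a five-membered ring of three carbons and two nitrogens, in the sequence C3, C9, N5, C1, N4. The new bond C3-C9 links the carbon that bears the methyl group to the carbon that bears the amino nitrogen, and the new bond C1-N5 closes the ring. No bond breaks as drawn: C9-N5 is a triple bond on the reactant side and a double bond in the ring. N4 is doubly bonded to C3 in the product, and C1 is a ring methylene between the two ring nitrogens.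

All energies are electronic energies in the gas phase; only the level of the energy changes: the geometries are those of B3LYP-D3(BJ)/def2-SVP; reaction energies are differences between the separate, relaxed molecules of the two sides. From B3LYP-D3(BJ)/def2-SVP to ωB97M-V/def2-TZVP this step's reaction energy goes from -69.0 kcal/mol to -72.7 kcal/mol, a shift of -3.7 kcal/mol. Over 39 counted steps of this class, the median shift is -2.9 kcal/mol and eight of ten fall between -3.7 kcal/mol and -2.3 kcal/mol; among those counted, this step lies at the lower end of that span. For a further step in this class, its reaction energy at B3LYP-D3(BJ)/def2-SVP less 2.9 kcal/mol stands for the one at ωB97M-V/def2-TZVP, give or take 0.8 kcal/mol, that span's farthest reach from its median; it is the shift's spread that the margin measures: how near either level comes to the true value is another matter. This step by the rule: -69.0 kcal/mol less 2.9 kcal/mol comes to -71.9 kcal/mol; the value computed at ωB97M-V/def2-TZVP is -72.7 kcal/mol, a gap of 0.8 kcal/mol, inside the margin.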